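`CC(=O)/[CH:6]=[N+:9](/C)[O-:5].C[C:4]#[CH:1]`

Are C6-C1 and O5-C4 the bonds to be made in `CC(=O)/[CH:6]=[N+:9](/C)[O-:5].C[C:4]#[CH:1]>>CC(=O)[C@H:6]1[N:9](C)[O:5][C:4](C)=[CH:1]1`, and does any bond have to be broken?

The step drawn here, read from left to right, is a 1,3-dipolar cycloaddition of a nitrone to an alkyne.

Two bonds form, C6-C1 and O5-C4, and each joins an atom of the nitrone to an atom of the alkyne. No bond breaks as drawn. C6-N9 drops to a single bond, and C1-C4 drops to a double bond. N9-O5 is drawn as a single bond on both sides of the arrow.

What does the nitrone bring to these bonds? C6 is the carbon of its carbon-nitrogen double bond, and it carries one hydrogen and an acetyl group, whose carbonyl carbon is attached directly to C6. N9 stands between C6 and O5, carries a methyl group and holds a formal positive charge. O5 is bonded to N9 alone and holds a formal negative charge.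

What does the alkyne bring? Its two carbons carry different groups: C1 is the terminal carbon and bears one hydrogen, and C4 bears a methyl group. As drawn, the methyl-bearing C4 is the partner of O5, and the hydrogen-bearing C1 is the partner of the acetyl-bearing C6.

What is new in the product? A neutral ring of five atoms has closed, and it contains nitrogen and oxygen side by side and one carbon-carbon double bond, C1-C4. C6 is now a stereocentre, drawn with a defined configuration. The acetyl group and both methyl groups stand outside the list of bonds that change.

Barriers from the separated molecules, in electronic energy, in the gas phase, on geometries optimised at B3LYP-D3(BJ)/def2-SVP. 8.6 kcal/mol at B3LYP-D3(BJ)/def2-SVP, 12.5 kcal/mol at B3LYP-D3(BJ)/def2-TZVP: this step's barrier moves by +3.9 kcal/mol between the two. Over 194 steps of the class, computed alike, that change has a median of +4.6 kcal/mol; its middle eight tenths run from +3.8 kcal/mol to +5.4 kcal/mol: this step lies inside that span. A next step of this class computed alike: its barrier at B3LYP-D3(BJ)/def2-SVP plus the class's median, give or take 0.8 kcal/mol, is what to expect at B3LYP-D3(BJ)/def2-TZVP: it held in eight of ten or more of these steps. For this step too the sum came within the allowance: 13.2 kcal/mol, 0.7 kcal/mol from its barrier at B3LYP-D3(BJ)/def2-TZVP.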